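At the saddle point of `C[C:8](=[CH2:4])[CH2:2][O:9][S@:7](=O)c1ccc([N+](=O)[O-])cc1>>C[C:8]([CH2:4][S:7](=O)(c1ccc([N+](=O)[O-])cc1)=[O:9])=[CH2:2]` the reacting atoms form a ring of five: C4, C8, C2, O9 and S7. The step drawn here, read from left to right, is a [2,3] rearrangement of an allyl sulfinate to an allyl sulfone. What has to be known first is what the two sides show. On the left, O9 stands between C2 and S7, and C4 is the methylene end of the carbon-carbon double bond to C8. On the right, S7 is bonded to C4 and carries two oxygens, one of them O9, beside the nitrophenyl ring, and C2 is the methylene end of the double bond. So C4-S7 forms and C2-O9 breaks. C8-C2 rises to a double bond, C4-C8 drops to a single bond, and O9-S7 gains double-bond character.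

Before taking any barrier for this change at face value, ask where its structures come from. The saddle point and the minima on both sides were optimised at B3LYP-D3(BJ)/def2-SVP in the gas phase, and every other level here is a single point on those structures. Three questions stay open. How high is the barrier at the geometry's own level? What number does each other level give on the same structures? What sign does the reaction energy carry at each level?

Unless something else is named, barriers are counted from the reactant at its lowest located minimum and given in electronic energy, in the gas phase, at B3LYP-D3(BJ)/def2-SVP. The geometry's own level shows a barrier of 36.0 kcal/mol at B3LYP-D3(BJ)/def2-SVP in the gas phase, in electronic energy, above the reactant at its lowest located minimum. For the two ends of the step, the calculation has a reaction energy of 4.0 kcal/mol at B3LYP-D3(BJ)/def2-SVP in the gas phase, in electronic energy, between the reactant and the product, each at its lowest located minimum.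

What does B3LYP/6-31G(d) make of these structures? Its single point brings a barrier of 32.8 kcal/mol at B3LYP/6-31G(d)//B3LYP-D3(BJ)/def2-SVP in the gas phase, in electronic energy, above the reactant at its lowest located minimum. In electronic energy in the gas phase, the change from B3LYP-D3(BJ)/def2-SVP to B3LYP/6-31G(d)//B3LYP-D3(BJ)/def2-SVP lowers the barrier, counted from the reactant at its lowest located minimum, by 3.2 kcal/mol. The two ends are separated there by a reaction energy of 0.4 kcal/mol at B3LYP/6-31G(d)//B3LYP-D3(BJ)/def2-SVP in the gas phase, in electronic energy, between the reactant and the product, each at its lowest located minimum.

The sceptic's next stop is M06-2X/6-311+G(d,p): what does it report? This single point carries a barrier of 42.8 kcal/mol at M06-2X/6-311+G(d,p)//B3LYP-D3(BJ)/def2-SVP in the gas phase, in electronic energy, above the reactant at its lowest located minimum. In electronic energy in the gas phase, the change from B3LYP-D3(BJ)/def2-SVP to M06-2X/6-311+G(d,p)//B3LYP-D3(BJ)/def2-SVP raises the barrier, counted from the reactant at its lowest located minimum, by 6.8 kcal/mol. For the ends of the step it brings a reaction energy of 1.6 kcal/mol at M06-2X/6-311+G(d,p)//B3LYP-D3(BJ)/def2-SVP in the gas phase, in electronic energy, between the reactant and the product, each at its lowest located minimum.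

One level remains to be asked, ωB97M-V/def2-TZVP. Its single point carries a barrier of 37.5 kcal/mol at ωB97M-V/def2-TZVP//B3LYP-D3(BJ)/def2-SVP in the gas phase, in electronic energy, above the reactant at its lowest located minimum. In electronic energy in the gas phase, the change from B3LYP-D3(BJ)/def2-SVP to ωB97M-V/def2-TZVP//B3LYP-D3(BJ)/def2-SVP raises the barrier, counted from the reactant at its lowest located minimum, by 1.5 kcal/mol. The ends of the step come out with a reaction energy of -10.2 kcal/mol at ωB97M-V/def2-TZVP//B3LYP-D3(BJ)/def2-SVP in the gas phase, in electronic energy, between the reactant and the product, each at its lowest located minimum.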